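`CC(C)(C)[N:4]=[N+:5]=[N-:3].C1[CH:2]=[CH:9]1>>CC(C)(C)[N:4]1[N:5]=[N:3][C@@H:9]2C[C@H:2]12`

`N#Cc1ccc([N:4]=[N+:5]=[N-:3])cc1.C1[CH:2]=[CH:9]1>>N#Cc1ccc([N:4]2[N:5]=[N:3][C@@H:9]3C[C@H:2]23)cc1`

Each of the two reactions drawn here, read from left to right, is a 1,3-dipolar cycloaddition of an azide to an alkene.

The single change between the two structures is the group on N4: the tert-butyl member carries a tert-butyl group there, the 4-cyanophenyl member a 4-cyanophenyl group. In the tert-butyl group, a central carbon bearing three methyl groups is bonded to N4. In the 4-cyanophenyl group, a benzene ring is bonded to N4 through one ring carbon, and the cyano group stands on the ring carbon opposite, para to N4. Each member starts from an organic azide, a chain of the three nitrogens N4, N5 and N3, with a formal positive charge on N5 and a formal negative charge on N3. The partner in both is cyclopropene, a three-membered ring of C2, C9 and one methylene carbon, with C2-C9 drawn double. In both reactions N4-C2 and N3-C9 form, and no bond breaks; C2-C9 drops to a single bond, and so does N4-N5. N4 gains a bond, and the changed group sits directly on that atom. Each product is bicyclic: a five-membered ring of N4, N5, N3, C9 and C2 shares C2-C9 with the three-membered ring, and the group remains on N4.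

No structure is optimised anew for either level: the geometries are those of B3LYP-D3(BJ)/def2-SVP; electronic energy and the gas phase apply to every barrier here; either member's barrier starts from the separated molecules; gaps of 1.0 kcal/mol or less are left uncalled.

The barriers at B3LYP/def2-SVP are 15.4 kcal/mol for the tert-butyl member and 13.9 kcal/mol for the 4-cyanophenyl member; the 4-cyanophenyl member's is the lower by 1.5 kcal/mol.

For the tert-butyl member the barrier at B3LYP-D3(BJ)/def2-SVP is 9.4 kcal/mol, for the 4-cyanophenyl member it is 8.2 kcal/mol, a gap of 1.2 kcal/mol with the 4-cyanophenyl member as the lower.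

The barriers move by -6.0 kcal/mol for the tert-butyl member and by -5.7 kcal/mol for the 4-cyanophenyl member between B3LYP/def2-SVP and B3LYP-D3(BJ)/def2-SVP; taken as the 4-cyanophenyl member's barrier less the tert-butyl member's, the gap is -1.5 kcal/mol at B3LYP/def2-SVP and -1.2 kcal/mol at B3LYP-D3(BJ)/def2-SVP, a move of 0.3 kcal/mol.

For the 490 pairs counted in this class, which 505 reactions make up, by size, the median move is 7.5 kcal/mol for a barrier and 0.6 kcal/mol for a gap, and eight gaps of ten move by 1.3 kcal/mol or less; the order that is called at B3LYP/def2-SVP, in 267 pairs, stands at B3LYP-D3(BJ)/def2-SVP in 218, is turned round in 1 and is too close to call in 48; the count takes in this pair too.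

If a further pair of this class is in question, the estimate of the gap at B3LYP-D3(BJ)/def2-SVP is the gap at B3LYP/def2-SVP, to within 1.3 kcal/mol in eight cases of ten; a barrier by itself moves by 7.5 kcal/mol in the median, at least twice as far as a gap (0.6 kcal/mol); these numbers are on the change of level alone, not on how true either level is.

The gap of this pair moves by 0.3 kcal/mol, which lies within the 1.3 kcal/mol that covers eight cases of ten; the 4-cyanophenyl member has the lower barrier at B3LYP/def2-SVP and at B3LYP-D3(BJ)/def2-SVP alike: the order holds.

How often such an estimate holds was counted on some computed cases of the class; for further cases it may hold less often.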